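The reactant `C/[C:6](C1CC1)=[S+:1]\[O-:5]` has a carbon, C6, that carries a methyl group and a cyclopropyl group and is double-bonded to S1. S1 in turn bears O5, drawn with a formal negative charge against the formal positive charge on sulfur. The other reactant, `c1coc([C:3]#[CH:4])n1`, is a terminal alkyne: C4 carries a single hydrogen, and C3 carries an oxazole ring, attached through the ring carbon that stands between oxygen and nitrogen. The ends that can take up the alkyne are C6, a carbon with two carbon substituents and no hydrogen, and O5, an oxygen bonded to S1 alone.

Each alkyne carbon can go to either end, and this is the fork. On the substituted carbon at carbon path, `C/[C:6](C1CC1)=[S+:1]\[O-:5].c1coc([C:3]#[CH:4])n1>>C[C@@:6]1(C2CC2)[S:1][O:5][CH:4]=[C:3]1c1ncco1`, C6-C3 forms and O5-C4 forms, and the carbon bearing the oxazole ring ends up bonded to C6. On the substituted carbon at oxygen path, `C/[C:6](C1CC1)=[S+:1]\[O-:5].c1coc([C:3]#[CH:4])n1>>C[C@:6]1(C2CC2)[S:1][O:5][C:3](c2ncco2)=[CH:4]1`, C6-C4 forms and O5-C3 forms, and the carbon bearing the oxazole ring ends up bonded to O5. On both paths two bonds form, C6-S1 drops to a single bond and C3-C4 drops from a triple to a double bond. The products, `C[C@@:6]1(C2CC2)[S:1][O:5][CH:4]=[C:3]1c1ncco1` and `C[C@@:6]1(C2CC2)[CH:4]=[C:3](c2ncco2)[O:5][S:1]1`, are rings of five atoms built from C6, S1, O5, C3 and C4.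

The blind forecaster reasoned that the sulfur compound would act as a dipole through its ends C6 and O5. It reasoned that the orbitals of the alkyne would be larger at C4 than at C3. It argued that one pairing of orbitals would send O5 to C4 and that the other would send C6 to C4. The forecaster judged that these two pairings would lie close and that neither would settle the matter alone. The forecaster reasoned that the tie would be broken at C6. It expected that joining C6 to C3 would press the oxazole ring against the methyl and cyclopropyl groups. It expected that joining C6 to C4 would put only a hydrogen beside that carbon and would leave the oxazole ring next to the small O5. The forecaster expected that the substituted carbon at oxygen path would have the lower barrier, and it guessed a size for the gap.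

Barriers are counted from the separated molecules; unless something else is named they are given in electronic energy, in the gas phase, at ωB97M-V/def2-TZVP//B3LYP-D3(BJ)/def2-SVP. The blind forecast that the substituted carbon at oxygen path would have the lower barrier does not hold: the barrier in electronic energy above the separated molecules at ωB97M-V/def2-TZVP//B3LYP-D3(BJ)/def2-SVP in the gas phase on the substituted carbon at carbon path, 19.5 kcal/mol, is lower than that on the substituted carbon at oxygen path, 22.9 kcal/mol. In the calculation, the substituted carbon at carbon path is favoured over the substituted carbon at oxygen path, of the paths computed. Set side by side, the barrier in electronic energy above the separated molecules at ωB97M-V/def2-TZVP//B3LYP-D3(BJ)/def2-SVP in the gas phase of the substituted carbon at oxygen path lies 3.4 kcal/mol above that of the substituted carbon at carbon path. As for the size of that gap, the blind forecast of 2.0 kcal/mol for the gap by which the substituted carbon at oxygen path would lie below the other, both barriers taken in electronic energy above the separated molecules at ωB97M-V/def2-TZVP//B3LYP-D3(BJ)/def2-SVP in the gas phase, came out 5.4 kcal/mol too large. For comparison, the barrier in electronic energy above the separated molecules at B3LYP-D3(BJ)/def2-SVP in the gas phase on the substituted carbon at oxygen path, 12.8 kcal/mol, is higher than that on the substituted carbon at carbon path, 7.7 kcal/mol. On the side of the products, the reaction energy in electronic energy between the separate, relaxed molecules of the two sides at ωB97M-V/def2-TZVP//B3LYP-D3(BJ)/def2-SVP in the gas phase on the substituted carbon at oxygen path, -51.5 kcal/mol, is higher than that on the substituted carbon at carbon path, -55.7 kcal/mol.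

How far have the new bonds come at each transition state? By bond order is meant the Wiberg bond order in the IAO basis, by charge the IAO charge, at B3LYP-D3(BJ)/def2-SVP. Each path has one carbon-carbon bond and one carbon-oxygen bond forming there. For C6-C3 and O5-C4, C6-C3 has made 20% of its change in bond order at the transition state of the substituted carbon at carbon path, and O5-C4 has made 42% of its change in bond order. At the transition state of the substituted carbon at carbon path, O5-C4 is further along than C6-C3. The other path pairs C6-C4 with O5-C3: C6-C4 has made 41% of its change in bond order at the transition state of the substituted carbon at oxygen path, and O5-C3 has made 20% of its change in bond order. At the transition state of the substituted carbon at oxygen path, O5-C3 is less advanced than C6-C4. The transition state is early in both paths.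

What charges do the reacting atoms carry there? The alkyne carbons of the substituted carbon at carbon path show C3 with a charge of -0.16 e at the transition state of the substituted carbon at carbon path and C4 with a charge of -0.05 e. Those of the substituted carbon at oxygen path show C3 with a charge of 0.02 e at the transition state of the substituted carbon at oxygen path and C4 with a charge of -0.20 e. At the carbon end of the sulfur reactant, the charge on C6 at the transition state of the substituted carbon at carbon path, -0.07 e, and that at the transition state of the substituted carbon at oxygen path, -0.09 e, are about the same. At the oxygen end, the charge on O5 at the transition state of the substituted carbon at carbon path, -0.63 e, is more positive than that at the transition state of the substituted carbon at oxygen path, -0.72 e. Does the barrier go along with the charge on O5 at the transition state in this pair?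

In this pair the lower barrier in electronic energy above the separated molecules at ωB97M-V/def2-TZVP//B3LYP-D3(BJ)/def2-SVP in the gas phase goes with the less negative charge on O5 at the transition state.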